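`C[C:8](=[CH2:2])[C-:4](c1ccc(C#N)cc1)[N+:1](C)=[CH2:7]>>C[C:8]1=[C:4](c2ccc(C#N)cc2)[N:1](C)[CH2:7][CH2:2]1`

`CCC[C-:4]([C:8](C)=[CH2:2])[N+:1](C)=[CH2:7]>>CCC[C:4]1=[C:8](C)[CH2:2][CH2:7][N:1]1C`

Read from left to right, both reactions drawn here are of one class: each is a 1,5-electrocyclisation of a C-vinyl azomethine ylide.

The same chain of five atoms reacts in the 4-cyanophenyl member and in the propyl member: C7, N1, C4, C8 and C2, in that sequence. In each reactant, N1 carries a methyl group and a formal positive charge, and it is doubly bonded to the methylene carbon C7. Its neighbour C4 carries a formal negative charge. C4 is also joined to C8, which bears a methyl group and is doubly bonded to the methylene carbon C2. One bond forms, C7-C2, between the two ends of the chain, and no pair of bonded atoms comes apart. In the same step, C4-C8 rises to a double bond, N1-C7 drops to a single bond and C8-C2 drops to a single bond.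

The one group that is changed stands on C4, the middle atom of the chain. In the 4-cyanophenyl member it is a benzene ring with a cyano group opposite its point of attachment; in the propyl member it is a straight chain of three carbon atoms. C4 is neither end of the new bond: two bonds separate it from C7, and two from C2. Its own bond to the group stays intact, and the group remains on C4 in the product.

Each product is a neutral molecule with a five-membered ring of one nitrogen atom and four carbon atoms. In that ring, C4 and C8 share the double bond, while C7 and C2 are adjacent methylene carbons.

The numbers compared are electronic energies at B3LYP-D3(BJ)/def2-SVP; no structure is optimised anew in the solvent model: the geometries are the gas-phase ones; at 1.0 kcal/mol or less a gap counts as too close to call; the two barriers have the same kind of zero: the reactant at its lowest located minimum.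

In the gas phase one finds a barrier of 12.1 kcal/mol for the 4-cyanophenyl member and of 8.8 kcal/mol for the propyl member; the gap is 3.3 kcal/mol, and the lower barrier is the propyl member's.

In a conductor-like polarizable continuum model of acetonitrile the calculation gives 12.9 kcal/mol for the 4-cyanophenyl member and 7.8 kcal/mol for the propyl member, a gap of 5.1 kcal/mol with the propyl member as the lower.

The barriers move by +0.8 kcal/mol for the 4-cyanophenyl member and by -1.0 kcal/mol for the propyl member between the gas phase and the conductor-like model of acetonitrile; the gap, the propyl member's barrier less the 4-cyanophenyl member's, goes from -3.3 kcal/mol to -5.1 kcal/mol: a move of 1.8 kcal/mol.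

For the 154 pairs counted in this class, which 112 reactions make up, a barrier's move has a median size of 0.3 kcal/mol, a gap's move one of 0.3 kcal/mol, and eight of ten gaps move by no more than 0.8 kcal/mol; 79 of the pairs have a gap that is called in the gas phase: in the conductor-like model of acetonitrile the order is kept in 61 of these, turned round in none and too close to call in 18; the class's count takes in this pair too.

If a further pair of this class is in question, the gap in the conductor-like model of acetonitrile is estimated as the gap in the gas phase, plus or minus 0.8 kcal/mol in eight cases of ten; a barrier by itself moves by 0.3 kcal/mol in the median, no further than a gap (0.3 kcal/mol); these numbers leave aside how near the continuum model comes to the truth.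

Worked on this pair: a move of 1.8 kcal/mol, beyond the allowance of 0.8 kcal/mol; the order of the two holds, with the propyl member the lower in the gas phase as in the conductor-like model of acetonitrile.

How often such an estimate holds was counted on some computed cases of the class; for further cases it may hold less often.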